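`CCC/[C:6](C)=[S+:7]/[O-:5].FC(F)(F)C[C:1]#[CH:8]>>CCC[C@:6]1(C)[S:7][O:5][CH:8]=[C:1]1CC(F)(F)F`

`CCC/[C:6](C)=[S+:7]/[O-:5].c1coc(C[C:1]#[CH:8])n1>>CCC[C@:6]1(C)[S:7][O:5][CH:8]=[C:1]1Cc1ncco1`

As drawn, from left to right, either reaction is a 1,3-dipolar cycloaddition of a sulfine (a thiocarbonyl oxide) to an alkyne.

The trifluoromethyl member and the oxazol-2-yl member share one sulfine and the same reacting alkyne unit. In the sulfine, C6 carries a methyl and a propyl group and is double-bonded to S7; S7 bears a formal positive charge and is singly bonded to O5, which bears a formal negative charge. In each alkyne, C8 is the terminal carbon with its hydrogen, C1 is the internal carbon, and a methylene carbon links C1 to the remainder of the molecule. Two new bonds form in both reactions: C6-C1 and O5-C8. No bond breaks as drawn. C6-S7 drops to a single bond, and C1-C8 drops from a triple to a double bond. The one group that is changed stands on the methylene carbon. In the trifluoromethyl member it is a carbon bearing three fluorines; in the oxazol-2-yl member it is a five-membered ring of three carbons, one nitrogen and one oxygen, attached through the carbon between nitrogen and oxygen. Either group is separated from the reacting atom C1 by the methylene carbon. Each product is an uncharged five-membered ring running C6, S7, O5, C8, C1. In it, C6 is a stereocentre bearing the methyl and propyl groups, C8 carries its hydrogen, and C1 carries the methylene carbon with the changed group.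

Two barriers that lie 1.0 kcal/mol or less apart count as too close to call; a barrier means, for both members, the height above the separated molecules; the numbers compared are barriers at B3LYP-D3(BJ)/def2-SVP in the gas phase; both kinds of energy are asked on one set of geometries, optimised at B3LYP-D3(BJ)/def2-SVP, with the harmonic frequencies from there; the free energies are for 298.15 K, each molecule taken as an ideal gas at 1 atm; the free energy, unlike the electronic energy, counts that two separate molecules give up free motion to reach one saddle point.

For the trifluoromethyl member the barrier in electronic energy is 15.5 kcal/mol, for the oxazol-2-yl member it is 13.4 kcal/mol: the oxazol-2-yl member has the lower one, by 2.1 kcal/mol.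

The barriers in free energy are 29.2 kcal/mol for the trifluoromethyl member and 28.6 kcal/mol for the oxazol-2-yl member; with 0.6 kcal/mol between the two, the barriers are too close to call.

Between electronic energy and free energy the two barriers move by +13.7 kcal/mol (the trifluoromethyl member) and +15.2 kcal/mol (the oxazol-2-yl member); the oxazol-2-yl member's barrier less the trifluoromethyl member's makes a gap of -2.1 kcal/mol before the change and of -0.6 kcal/mol after, a move of 1.5 kcal/mol.

Taking the counted pairs of the class together, 562 pairs of 457 reactions, a barrier's move has a median size of 13.5 kcal/mol, a gap's move one of 0.4 kcal/mol, and eight of ten gaps move by no more than 0.7 kcal/mol; of the 276 pairs whose gap is called in electronic energy, the order is kept in free energy by 221, turned round by none and too close to call for 55; the count holds this pair too.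

As for a further pair of this class, the gap in free energy is usually found within 0.7 kcal/mol of the gap in electronic energy; against a gap's 0.4 kcal/mol, a barrier's own median move is 13.5 kcal/mol: twice as much or more; these numbers leave aside how near the harmonic treatment comes to the truth.

Here the gap moves by 1.5 kcal/mol and so lies beyond the 0.7 kcal/mol that eight of ten keep; the order of the two is called in electronic energy and too close to call in free energy.

How often such an estimate holds was counted on some computed cases of the class; for further cases it may hold less often.

A basis as small as def2-SVP describes oxidised sulfur poorly. On the same geometries the more reliable ωB97M-V/def2-TZVP gives electronic barriers of 25.3 kcal/mol for the trifluoromethyl member and 24.1 kcal/mol for the oxazol-2-yl member.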